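`O=c1o[cH:7][cH:3][cH:9][cH:5]1.Brc1ccc([CH:4]=[CH2:8])cc1>>O=C1O[C@@H:7]2[CH:3]=[CH:9][C@H:5]1[C@@H:4](c1ccc(Br)cc1)[CH2:8]2`

`O=c1o[cH:7][cH:3][cH:9][cH:5]1.C1CC1[CH:4]=[CH2:8]>>O=C1O[C@@H:7]2[CH:3]=[CH:9][C@H:5]1[C@@H:4](C1CC1)[CH2:8]2`

The two reactions drawn here belong to one class: read from left to right, each is a Diels-Alder reaction of a 2-pyrone with an alkene.

The single change between the two drawings is the group on C4 of the alkene: a 4-bromophenyl ring in the 4-bromophenyl member, a cyclopropyl ring in the cyclopropyl member. The changed group sits directly on C4, an atom that gains a bond. In the 4-bromophenyl member the bromine stands para to the ring carbon attached to C4; in the cyclopropyl member a three-membered carbon ring is attached to C4 through one of its carbons. The other alkene carbon, C8, is a methylene end. The diene partner is identical in both reactions: a six-membered ring holding the ring oxygen and the carbonyl carbon, with C7 on the ring oxygen, then C3, C9 and C5, and C5 back on the carbonyl carbon. In both reactions two bonds form, C5-C4 and C7-C8, and none is drawn as breaking. C4-C8 drops to a single bond, C3-C7 and C5-C9 drop to single bonds, and C9-C3 rises to a double bond. Each product is a bridged bicyclic lactone with bridgeheads C7 and C5, linked by three two-atom bridges: the ester unit, the C9-C3 alkene, and C4-C8, with the group on C4.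

The numbers compared are electronic energies in the gas phase; either member's barrier starts from the separated molecules; the geometries come from B3LYP-D3(BJ)/def2-SVP for both levels; two barriers that lie 1.0 kcal/mol or less apart count as too close to call.

The 4-bromophenyl member's barrier stands at 13.5 kcal/mol and the cyclopropyl member's at 16.4 kcal/mol at B3LYP-D3(BJ)/def2-SVP; the 4-bromophenyl member's is the lower by 2.9 kcal/mol.

At ωB97M-V/def2-TZVP the barrier is 18.2 kcal/mol for the 4-bromophenyl member and 20.4 kcal/mol for the cyclopropyl member; between the two lies a gap of 2.2 kcal/mol, the 4-bromophenyl member being the lower.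

Between B3LYP-D3(BJ)/def2-SVP and ωB97M-V/def2-TZVP the two barriers move by +4.7 kcal/mol (the 4-bromophenyl member) and +4.0 kcal/mol (the cyclopropyl member); taken as the cyclopropyl member's barrier less the 4-bromophenyl member's, the gap is +2.9 kcal/mol at B3LYP-D3(BJ)/def2-SVP and +2.2 kcal/mol at ωB97M-V/def2-TZVP, a move of 0.7 kcal/mol.

For the 178 pairs counted in this class, which 125 reactions make up, the sizes of the moves have these medians: 4.4 kcal/mol for a barrier, 0.5 kcal/mol for a gap; for eight of ten gaps the move is 1.1 kcal/mol or less; among the 128 pairs with a called gap at B3LYP-D3(BJ)/def2-SVP the order is the same at ωB97M-V/def2-TZVP for 114, the other way round for 1 and too close to call for 13; this pair is among those counted.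

With a further pair of the class in view, the gap at ωB97M-V/def2-TZVP is usually found within 1.1 kcal/mol of the gap at B3LYP-D3(BJ)/def2-SVP; against a gap's 0.5 kcal/mol, a barrier's own median move is 4.4 kcal/mol: twice as much or more; these numbers leave aside how near either level comes to the truth.

Here the gap moves by 0.7 kcal/mol and so lies within the 1.1 kcal/mol that eight of ten keep; the order of the two holds, with the 4-bromophenyl member the lower at B3LYP-D3(BJ)/def2-SVP as at ωB97M-V/def2-TZVP.

How often such an estimate holds was counted on some computed cases of the class; for further cases it may hold less often.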